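In `[CH2:8]=[NH+:7][CH2-:5].CCC[CH:2]=[CH2:4]>>CCC[C@H:2]1[CH2:5][NH:7][CH2:8][CH2:4]1` the bonds to be made are C8-C4 and C5-C2. As drawn, from left to right, this step is a 1,3-dipolar cycloaddition of an azomethine ylide to an alkene. On the left stands the ylide, a chain of three heavy atoms, C8, N7 and C5. C8 is a methylene end joined to N7 by a double bond; N7 carries one hydrogen and the formal positive charge; C5 is a second methylene end and carries the formal negative charge. Its partner is pentene, a straight chain of five carbons with the double bond at its end: C4 is the methylene end, and C2 carries one hydrogen and the propyl group. On the right stands one neutral molecule, a pyrrolidine. C8-C4 joins one end of the ylide to the methylene end of the alkene, and C5-C2 joins the other end to the carbon bearing propyl. No pair of bonded atoms comes apart. C8-N7 drops to a single bond, and C4-C2 drops to a single bond. The ring holds five atoms, N7, C5, C2, C4 and C8, with an uncharged N7 that keeps its hydrogen; C2 is a stereocentre as drawn. Electronic energies in the gas phase are used throughout; reaction energies are differences between the separate, relaxed molecules of the two sides; one set of geometries, optimised at B3LYP-D3(BJ)/def2-SVP, serves both levels. For this step the calculation gives a reaction energy of -65.7 kcal/mol at B3LYP-D3(BJ)/def2-SVP and of -72.4 kcal/mol at ωB97M-V/def2-TZVP: the reaction energy shifts by -6.7 kcal/mol. Among the 449 steps counted for this class, the shift has its median at -6.9 kcal/mol; -8.5 kcal/mol to -5.0 kcal/mol holds eight of ten; this step, one of those counted, lies inside that span. As to a further step of the class, the reaction energy at ωB97M-V/def2-TZVP is estimated as the one at B3LYP-D3(BJ)/def2-SVP less 6.9 kcal/mol; 1.9 kcal/mol is the margin, as far as that span reaches from the median; it is the shift's spread that the margin measures: how near either level comes to the true value is another matter. On this step: -65.7 kcal/mol less 6.9 kcal/mol gives -72.6 kcal/mol; the calculation at ωB97M-V/def2-TZVP has -72.4 kcal/mol; the two values lie 0.2 kcal/mol apart, inside the margin.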